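Notes to self on the carbamic acid plus allene step, `N[C:6](=O)[OH:5].C=[C:4]=[CH:3]C>>C=[C:4]([C:6](N)=O)[CH:3](C)[OH:5]`. On seeing the structures, the forecaster thought of a four-centre addition, with the carbon-oxygen single bond of the acid laid across a double bond of the allene. The forecaster reasoned that three bond changes squeezed into one motion through so small a ring would align the orbitals poorly, and it reasoned that this should cost a great deal of energy. The forecaster argued that the amino group would feed electron density into the carbonyl and, mistakenly, that it would stiffen the very carbon-oxygen bond that has to go; in fact that donation competes with the hydroxyl oxygen's own and, if anything, loosens the bond. To the forecaster the methyl group could help a positive character at the neighbouring carbon, but it thought that this help would count for little. So the barrier was expected to be high. On the look of the saddle point, the forecaster judged that the energy released should keep it from coming late. The forecaster also argued that stretching a conjugated carbon-oxygen bond should keep it from coming early. It concluded that the saddle point would lie midway, that the breaking bond would be stretched a good deal, and that the forming carbon-oxygen bond would still be long.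

Now the bookkeeping from the drawn structures. For names, partner A is `N[C:6](=O)[OH:5]`, which bears O5 and C6, and partner B is `C=[C:4]=[CH:3]C`, which bears C3 and C4. C4-C6 forms, C3-O5 forms, and C6-O5 breaks. The hydroxyl group moves as a whole from the carbonyl carbon to the carbon that bears the methyl group. The reacting atoms C3, C4, C6 and O5 make a ring of four at the transition state.

Geometry comes next in my notes. For the hydroxyl's new attachment, the optimised saddle point has C3-O5 at 2.07 Å at the transition state. On that distance, the forecast of 1.98 Å for C3-O5 is 0.09 Å shorter than the calculated value and counts as a hit. The old attachment starts out as C6-O5 at 1.35 Å at the reactant end of the path, and the saddle point shows C6-O5 at 1.56 Å at the transition state. The forecast of 1.86 Å for C6-O5 is 0.30 Å longer than the calculated value. The new carbon-carbon contact appears as C4-C6 at 1.74 Å.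

How far has each bond come? A convention to fix beforehand: charges are IAO charges and bond orders are Wiberg bond orders in the IAO basis, at B3LYP-D3(BJ)/def2-SVP. For the carbon-carbon bond, C4-C6 has covered 61% of the way to its product bond order at the transition state. For the two bonds to oxygen, C3-O5 has covered 29% of the way to its product bond order, and C6-O5 has covered 35% of the way to its product bond order. Over the whole set, on average the three forming and breaking bonds stand at 42% of their change in bond order. Where that places the saddle point along the path: the blind forecast that the transition state would be central holds: the transition state is central.

Energies close these notes, and the convention is this: the level is ωB97M-V/def2-TZVP//B3LYP-D3(BJ)/def2-SVP in the gas phase and the energies are given in electronic energy, unless something else is named; a barrier is counted from the complex of the two partners. Counted from the free molecules, the 45.8 kcal/mol of electronic energy to distort partner A, the 21.2 kcal/mol of electronic energy to distort partner B and the electronic interaction energy of -10.0 kcal/mol between them add up to the barrier of 57.0 kcal/mol in electronic energy above the separated molecules at B3LYP-D3(BJ)/def2-SVP in the gas phase. The whole step comes with a reaction energy of -15.5 kcal/mol in electronic energy between the minima at the two ends of the path at ωB97M-V/def2-TZVP//B3LYP-D3(BJ)/def2-SVP in the gas phase. The climb itself is a 66.6 kcal/mol barrier in electronic energy above the complex of the two partners at ωB97M-V/def2-TZVP//B3LYP-D3(BJ)/def2-SVP in the gas phase. As for the height, the blind forecast of 52.0 kcal/mol for the barrier in electronic energy above the complex of the two partners at ωB97M-V/def2-TZVP//B3LYP-D3(BJ)/def2-SVP in the gas phase lies 14.6 kcal/mol under the calculated value.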